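Which bonds change in this step, and what can its barrier tell me about a further step of its class?

Start with the groups that the drawing puts on the reacting atoms: `[CH:7]#[N+:3][CH2-:9].CC(=O)O[CH:2]=[C:8](C)C>>CC(=O)O[C@@H:2]1[CH2:9][N:3]=[CH:7][C:8]1(C)C`.

The step drawn here, read from left to right, is a 1,3-dipolar cycloaddition of a nitrile ylide to an alkene.

The nitrile ylide is a chain of three atoms. Its end carbon C7 carries one hydrogen and a triple bond to N3, which bears a formal positive charge. The other end, C9, is a methylene carbon with a formal negative charge, singly bonded to N3. The alkene is an acetate ester: the ester oxygen sits on C2, which also carries one hydrogen, and its partner C8 carries two methyl groups. Two bonds form. C7-C8 joins the end of the ylide with one hydrogen to the carbon with the methyl groups, and C9-C2 joins the methylene end to the carbon with the oxygen. C8-C2 drops to a single bond. The product is a neutral five-membered ring of C2, C9, N3, C7 and C8, with a double bond from N3 to C7, and C2 is drawn with a defined configuration.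

The zero of every barrier is the separated molecules; one level serves throughout, B3LYP-D3(BJ)/def2-SVP, and the energies are electronic; every structure stays as optimised in the gas phase; a solvent model changes the energy alone.

From the gas phase to a conductor-like polarizable continuum model of acetonitrile this step's barrier goes from 8.0 kcal/mol to 10.4 kcal/mol: the change of medium shifts the barrier by +2.4 kcal/mol.

Across the 166 steps counted in this class, the barrier shifts by a median of +1.8 kcal/mol, in eight of ten steps by +0.8 kcal/mol to +2.7 kcal/mol; this step belongs to those counted and lies within that span.

When a further step of the class is taken up, to get the barrier in the conductor-like model of acetonitrile, add 1.8 kcal/mol to the one in the gas phase, plus or minus 1.0 kcal/mol, the farthest that the span runs from its median; such a margin leaves the continuum model's own error aside; with 1.0 kcal/mol of margin on 1.8 kcal/mol, eight cases of ten share the sign of the shift, while its size runs from +0.8 kcal/mol to +2.7 kcal/mol.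

This step's barrier by the rule is 8.0 kcal/mol plus 1.8 kcal/mol, which is 9.8 kcal/mol, beside 10.4 kcal/mol computed in the conductor-like model of acetonitrile; the two lie 0.6 kcal/mol apart, inside the margin; without the 1.8 kcal/mol of the rule the gap is 2.4 kcal/mol.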